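`O=S(c1ccc(F)cc1)([C@]1(C[CH2:4][N:3]([C:6]([CH:7]2CCN(C(C)=O)C[CH2:5]2)=[O:2])[CH2:1]1)c1ccc(cc1)C(C(F)(F)F)(C(F)(F)F)F)=O`

Beside the carbonyl carbon C6 we find the oxygen O2 and the ring carbon C7, and on N3 we find the methylene carbons C1 and C4 of a pyrrolidine. C1 leads directly to the quaternary ring carbon, which carries a phenyl group with a perfluoroisopropyl group at its para position and also a sulfonyl group with a para-fluorophenyl group. C4 leads instead to a ring methylene. C7 belongs to a piperidine with an acetyl group on its nitrogen, and C5 is a methylene of that ring. We put the whole molecule on the board: `O=S(c1ccc(F)cc1)([C@]1(C[CH2:4][N:3]([C:6]([CH:7]2CCN(C(C)=O)C[CH2:5]2)=[O:2])[CH2:1]1)c1ccc(cc1)C(C(F)(F)F)(C(F)(F)F)F)=O`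

The motion is a turn around the carbon-nitrogen bond of a tertiary amide. Before the turn C4 stands on the side of O2, and after the turn C1 does. Behind the energies and geometries stands the neural network potential OrbMol v2.

The drawing gives both forms the same lines, and we now list what it leaves open. How far does C6-N3 stretch on the way? Does N3 stay trigonal, or does it fold? Where do C1 and C4 go relative to O2? Does the piperidine stay still while the amide turns? What does the whole motion cost, and where does the end sit against the start?

We take the amide bond first. At the saddle point C6-N3 comes to 1.45 Å; it is 1.36 Å before the turn and 1.36 Å after the turn. Before the turn the sum of the three bond angles at N3 is 359°, at the transition state about 330°, after the turn 360°.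

Now we follow the two ring carbons around the bond. At the transition state the torsion O2-C6-N3-C4 comes to 58°; it is about 0° before the turn and about 180° after the turn. At the transition state the torsion O2-C6-N3-C1 comes to -59°; it is about -170° before the turn and about -5° after the turn. At the saddle point both groups on N3 lean toward O2, one on each face of the carbonyl plane.

We move to the piperidine side of the carbonyl. C7-C6 turns as well on the way: at the transition state the torsion C5-C7-C6-O2 comes to 2°; it is about 15° before the turn and about -25° after the turn. C6-C7 measures 1.51 Å in the transition state, against 1.52 Å before the turn and 1.54 Å after the turn. OrbMol v2 was built to copy ωB97M-V in def2-TZVPD. We turn to the energies on the board. Barriers count from the starting form, in gas-phase electronic energy. We write a barrier of 15.0 kcal/mol for this turn. A single initial conformer stands behind the barrier. The end lies 3.4 kcal/mol above the start, and we note 11.6 kcal/mol for the reverse step. Just one of the two paths over the top was computed.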